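In the reactant `OC(O)C[CH2:2][N+:8]#[C-:5]` the methylene carbon C2 is bonded to the nitrogen N8 of an isocyano group. N8 carries a formal positive charge and is drawn with a triple bond to the terminal carbon C5, which carries a formal negative charge and has no other neighbour. On its other side C2 is joined to a second methylene group, and that one leads to a carbon bearing two hydroxyl groups. In the product `OC(O)C[CH2:2][C:5]#[N:8]` the chain and the two hydroxyl groups are drawn as they were, while the two-atom unit is turned round: C2 is now attached to C5, N8 is the terminal atom, and the formal charges are gone. Reading the two drawings against each other, C2-N8 breaks and C2-C5 forms, and both changes take place at the same carbon, C2, in the same step. The triple bond between C5 and N8 is drawn as a triple bond on both sides. The carbon with the two hydroxyl groups is separated from C2 by one methylene group and takes part in neither change.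

The saddle point of this step and the minima on both sides of it were optimised at B3LYP-D3(BJ)/def2-SVP in the gas phase; every other level enters as a single point on those geometries. How high is the barrier for turning the two-atom unit round on C2? What does each of the other levels give for it, and what for the reaction energy? By how much does each number stand apart from that of the geometry's own level?

A convention comes before the energies: what follows is electronic energy at B3LYP-D3(BJ)/def2-SVP in the gas phase wherever nothing else is named, with each barrier counted from the minimum at the reactant end of the path. For the climb from the isocyano compound to the saddle point, on the geometries optimised at B3LYP-D3(BJ)/def2-SVP, the saddle point's and those of the minima on both sides, the barrier in electronic energy above the minimum at the reactant end of the path in the gas phase comes to 43.6 kcal/mol at B3LYP-D3(BJ)/def2-SVP, 43.7 kcal/mol at B3LYP/def2-SVP, 39.3 kcal/mol at M06-2X/def2-TZVP and 38.0 kcal/mol at ωB97M-V/def2-TZVP.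

The reaction energies are taken in the same order of levels. The calculation finds a -20.4 kcal/mol reaction energy in electronic energy between the minima at the two ends of the path at B3LYP-D3(BJ)/def2-SVP in the gas phase. The single point with the dispersion term left out yields a -20.6 kcal/mol reaction energy in electronic energy between the minima at the two ends of the path at B3LYP/def2-SVP//B3LYP-D3(BJ)/def2-SVP in the gas phase. Next comes a -20.4 kcal/mol reaction energy in electronic energy between the minima at the two ends of the path at M06-2X/def2-TZVP//B3LYP-D3(BJ)/def2-SVP in the gas phase. The fourth value is a -20.8 kcal/mol reaction energy in electronic energy between the minima at the two ends of the path at ωB97M-V/def2-TZVP//B3LYP-D3(BJ)/def2-SVP in the gas phase.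

What remains are the shifts of the barrier against the level of the geometry. Going from B3LYP-D3(BJ)/def2-SVP to B3LYP/def2-SVP//B3LYP-D3(BJ)/def2-SVP, in electronic energy in the gas phase, moves the barrier, counted from the minimum at the reactant end of the path, by 0.1 kcal/mol, which counts as about the same. Going from B3LYP-D3(BJ)/def2-SVP to M06-2X/def2-TZVP//B3LYP-D3(BJ)/def2-SVP, in electronic energy in the gas phase, lowers the barrier, counted from the minimum at the reactant end of the path, by 4.3 kcal/mol. Going from B3LYP-D3(BJ)/def2-SVP to ωB97M-V/def2-TZVP//B3LYP-D3(BJ)/def2-SVP, in electronic energy in the gas phase, lowers the barrier, counted from the minimum at the reactant end of the path, by 5.6 kcal/mol.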